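How do I read this step, `N#CC/[CH:1]=[S+:8]/[O-:3].CC[C:9]#[C:7]C(=O)OC>>CC[C:9]1=[C:7](C(=O)OC)[C@H:1](CC#N)[S:8][O:3]1`, and how high is its barrier?

Start with the ring of atoms in which the bonds change: at the saddle point the reacting atoms C1, S8, O3, C9 and C7 form a ring of five atoms. The step drawn here, read from left to right, is a 1,3-dipolar cycloaddition of a sulfine (a thiocarbonyl oxide) to an alkyne.

Look at the sulfine, `N#CC/[CH:1]=[S+:8]/[O-:3]`. Its carbon, C1, carries one hydrogen and a cyanomethyl group, which is a methylene with a cyano group on it, and C1 is doubly bonded to S8. S8 carries a formal positive charge, and the oxygen on it, O3, carries a formal negative charge.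

The partner, `CC[C:9]#[C:7]C(=O)OC`, is an alkyne with a triple bond between C7 and C9. C7 carries the methyl ester group, joined through its carbonyl carbon, and C9 carries an ethyl group.

Now follow the atoms across the arrow. C1 of the sulfine bonds to C7, the alkyne carbon with the ester group, and C1-C7 forms. O3 bonds to C9, the alkyne carbon with the ethyl group, and O3-C9 forms. Those are the two new bonds. C1-S8 drops to a single bond, and C7-C9 drops to a double bond. S8 and O3 are drawn joined by a single line on both sides of the arrow. The cyano group and the ester group take no part in the bond changes as drawn.

The product, `CC[C:9]1=[C:7](C(=O)OC)[C@H:1](CC#N)[S:8][O:3]1`, holds one new ring, closed through C1-C7 and O3-C9. C1 now bears its hydrogen, the cyanomethyl group, S8 and C7, and is drawn as a stereocentre, while S8 and O3 carry no formal charge.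

Both barriers count from the separated molecules, at B3LYP-D3(BJ)/def2-SVP in the gas phase, with geometries and harmonic frequencies of that level; in this class two molecules meet at the saddle point.

The energy that vibrations keep at absolute zero, the zero-point energy, differs between starting point and saddle point: that difference is added.

This reaction's barrier: 3.3 kcal/mol in electronic energy, 4.1 kcal/mol with zero-point energy; the correction is +0.8 kcal/mol.

Four in five of 615 counted reactions of the class show a correction from +0.7 kcal/mol to +1.3 kcal/mol, median +1.0 kcal/mol.

Adding 1.0 kcal/mol to the electronic barrier of each of these reactions gave the one with zero-point energy to within 0.3 kcal/mol in at least four cases in five: the margin to keep.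

This reaction's own sum, 4.3 kcal/mol, misses the computed 4.1 kcal/mol by 0.2 kcal/mol: inside the margin. A basis as small as def2-SVP describes oxidised sulfur poorly. With the geometries unchanged, a better level, ωB97M-V/def2-TZVP, gives this step an electronic barrier of 14.1 kcal/mol.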